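`[CH:4]#[N+:8][CH2-:7].CO/[CH:1]=[CH:9]/[N+](=O)[O-]`

Two bonds have to be made in this step: C4-C1 forms and C7-C9 forms. The reactants are `[CH:4]#[N+:8][CH2-:7]` and `CO/[CH:1]=[CH:9]/[N+](=O)[O-]`, and the product is `CO[C@@H:1]1[CH:4]=[N:8][CH2:7][C@H:9]1[N+](=O)[O-]`. In the first reactant C4 and C7 are the two ends of a chain of three atoms with N8 in the middle; in the second, C1 carries the methoxy group and C9 the nitro group. Each end of the chain is joined to one carbon of the alkene, so a ring of five atoms closes, C4-N8 goes from a triple to a double bond, and C1-C9 drops to a single bond. There is one saddle point. How high does it lie, and which number deserves the name of the barrier? What does the answer depend on: the kind of energy, or the point from which the count starts? A convention comes before any value: unless something else is named, an energy here is an electronic energy at ωB97M-V/def2-TZVP on geometries from B3LYP-D3(BJ)/def2-SVP in the gas phase, and a barrier is counted from the separated molecules. Under this convention the calculation finds a 3.9 kcal/mol barrier in electronic energy above the separated molecules at ωB97M-V/def2-TZVP//B3LYP-D3(BJ)/def2-SVP in the gas phase. Zero-point energy is the vibrational energy that a molecule keeps even in its ground vibrational state. With this term included, the saddle point stands at a 5.1 kcal/mol barrier in electronic energy with zero-point energy above the separated molecules at ωB97M-V/def2-TZVP//B3LYP-D3(BJ)/def2-SVP in the gas phase. The thermal terms then lead to a 4.5 kcal/mol barrier in enthalpy above the separated molecules at ωB97M-V/def2-TZVP//B3LYP-D3(BJ)/def2-SVP in the gas phase. What does the free energy make of the same saddle point? The computed value is a 16.8 kcal/mol barrier in free energy (harmonic, 1 atm) above the separated molecules at ωB97M-V/def2-TZVP//B3LYP-D3(BJ)/def2-SVP in the gas phase. A different handling of the low vibrational modes yields a 17.2 kcal/mol barrier in free energy (low modes after Grimme, 1 atm) above the separated molecules at ωB97M-V/def2-TZVP//B3LYP-D3(BJ)/def2-SVP in the gas phase. The standard state is a further choice, and with it the result becomes a 15.3 kcal/mol barrier in free energy (low modes after Grimme, 1 M) above the separated molecules at ωB97M-V/def2-TZVP//B3LYP-D3(BJ)/def2-SVP in the gas phase. All these values share one starting point. From where else can the count start? With the second starting point the climb comes out as a 9.2 kcal/mol barrier in electronic energy above the complex of the two partners at ωB97M-V/def2-TZVP//B3LYP-D3(BJ)/def2-SVP in the gas phase. For the free energy the optimised structures give an 11.9 kcal/mol barrier in free energy (harmonic, 1 atm) above the complex of the two partners at ωB97M-V/def2-TZVP//B3LYP-D3(BJ)/def2-SVP in the gas phase.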